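`C[Si](C)(C)[C@H:2]1[C:6](=O)[CH:9]=[C:5]1F>>C[Si](C)(C)/[CH:2]=[C:5](/F)[CH:9]=[C:6]=O`

`CC(=O)[C:5]1=[CH:9][C:6](=O)[C@@H:2]1[Si](C)(C)C>>CC(=O)/[C:5]([CH:9]=[C:6]=O)=[CH:2]/[Si](C)(C)C`

As drawn, from left to right, either reaction is an electrocyclic ring opening of a cyclobutenone to a vinylketene.

The two reactants differ at a single position: C5 bears a fluorine atom in the fluoro member and an acetyl group, attached through its carbonyl carbon, in the acetyl member. Each reactant is built on a four-membered carbocycle that holds one ketone carbon and one ring double bond. Around the ring in both members stand C2, which carries a hydrogen and the trimethylsilyl group; C6, the ketone carbon; C9, which carries a hydrogen; and C5, the double-bonded partner of C9. In both reactions one bond breaks, C6-C2, and the ring opens; no bond forms. C6-C9 rises to a double bond, C5-C2 rises to a double bond, and C9-C5 drops to a single bond. The varied group is therefore on an atom that keeps all three of its neighbours, and that atom stands directly next to C2, one end of the breaking bond. Each product is an open chain: a ketene unit at C9 and C6, joined through C9 to an alkene in which C5 carries the fluorine or the acetyl group and C2 carries the trimethylsilyl group.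

At 1.0 kcal/mol or less a gap counts as too close to call; for either member a barrier is the height above the reactant at its lowest located minimum; electronic energy and the gas phase apply to every barrier here; both levels use one set of geometries, optimised at B3LYP-D3(BJ)/def2-SVP. For the fluoro member the barrier at B3LYP/def2-SVP is 19.4 kcal/mol, for the acetyl member it is 23.9 kcal/mol; the fluoro member's is the lower by 4.5 kcal/mol. At B3LYP-D3(BJ)/def2-SVP, the fluoro member has a barrier of 18.2 kcal/mol and the acetyl member one of 23.3 kcal/mol; between the two lies a gap of 5.1 kcal/mol, the fluoro member being the lower. Set against B3LYP/def2-SVP, B3LYP-D3(BJ)/def2-SVP moves the fluoro member's barrier by -1.2 kcal/mol and the acetyl member's by -0.6 kcal/mol: the gap (the acetyl member's barrier less the fluoro member's) goes from +4.5 kcal/mol to +5.1 kcal/mol and so moves by 0.6 kcal/mol. For the 350 pairs counted in this class, which 307 reactions make up, barriers move by 0.6 kcal/mol in the median, gaps by 0.3 kcal/mol, each taken without its sign; in eight of ten pairs the gap moves by 0.7 kcal/mol at most; among the 221 pairs with a called gap at B3LYP/def2-SVP the order is the same at B3LYP-D3(BJ)/def2-SVP for 211, the other way round for none and too close to call for 10; this pair is among those counted. Turning to a further pair of the class, the gap at B3LYP-D3(BJ)/def2-SVP is estimated as the gap at B3LYP/def2-SVP, plus or minus 0.7 kcal/mol in eight cases of ten; the barriers themselves move at least twice as far: 0.6 kcal/mol in the median against 0.3 kcal/mol; what is counted is what the change of level does to a pair's gap, not the error of either level. This pair's own move of the gap, 0.6 kcal/mol, lies within the 0.7 kcal/mol that covers eight cases of ten; the pair's order holds: the fluoro member has the lower barrier at B3LYP/def2-SVP and at B3LYP-D3(BJ)/def2-SVP.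

How often such an estimate holds was counted on some computed cases of the class; for further cases it may hold less often.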